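At the reactant end of the path stands `C[C:1](O)([OH:7])[C:3](C)(C)[O:4]O`, with every bond as drawn. C1 and C3 are joined to each other. C1 carries a methyl group and two hydroxyl groups, and O7 is the oxygen of one of them. C3 carries two methyl groups and the hydroperoxy group, which is attached through O4. The product is `C[C:1](O)([O:4]O)[C:3](C)(C)[OH:7]`, in which the two oxygen substituents have changed places: the hydroperoxy group now stands on C1 and the hydroxyl group of O7 on C3. Four bonds are involved. C1-O4 forms and C3-O7 forms, while C1-O7 breaks and C3-O4 breaks. The reacting atoms C1, C3, O4 and O7 make up a ring of four atoms at the transition state, and the carbon-carbon link between C1 and C3 is kept throughout.

Three questions are open. Do the four bonds change in one sweep or in sequence? Where on the path does the transition state lie? How high is the barrier?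

Two conventions are needed for what comes next. For the energies, unless something else is named, an energy here is an electronic energy at B3LYP-D3(BJ)/def2-SVP in the gas phase, and a barrier is counted from the minimum at the reactant end of the path. For the bonds, by bond order is meant the Wiberg bond order in the IAO basis, by charge the IAO charge.

The place to look at on the way up is C3, where the hydroperoxy group departs and the hydroxyl oxygen arrives; in the computed path, at 26% of the stretch of the path in which the bonds change the electronic energy at B3LYP-D3(BJ)/def2-SVP in the gas phase is 56.3 kcal/mol above the minimum at the reactant end of the path, with C1-O4 at 2.47 Å (bond order 0.02), C3-O7 at 2.00 Å (0.21), C1-O7 at 1.67 Å (0.68), C3-O4 at 2.02 Å (0.48). The four entries are to be read in pairs: the two bonds at C3 against each other, then the two bonds at C1.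

The next matter is the position of the saddle point between the two ends. According to the calculation, the transition state lies at 42% of the stretch of the path in which the bonds change. Its character is a separate matter, and here judged by how far the bond changes have come, the transition state is central. The four-membered ring at that point can be asked which of its sides has come how far. At C3, at the transition state, C3-O4 is further along than C3-O7. For the two new bonds, at the transition state, C3-O7 is further along than C1-O4.

The height of this point answers the third question. The path's own energy profile yields a barrier of 67.7 kcal/mol in electronic energy above the minimum at the reactant end of the path at B3LYP-D3(BJ)/def2-SVP in the gas phase. A single-point energy on the same geometries gives a barrier of 69.7 kcal/mol in electronic energy above the minimum at the reactant end of the path at ωB97M-V/def2-TZVP//B3LYP-D3(BJ)/def2-SVP in the gas phase.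

Beyond the saddle point the attention moves to C1. There the hydroxyl oxygen O7 has to let go and the hydroperoxy oxygen O4 has to be taken up. On the product side, at 75% of the stretch of the path in which the bonds change the electronic energy at B3LYP-D3(BJ)/def2-SVP in the gas phase is 39.2 kcal/mol above the minimum at the reactant end of the path, with C1-O4 at 2.07 Å (bond order 0.48), C3-O7 at 1.47 Å (0.89), C1-O7 at 2.16 Å (0.08), C3-O4 at 2.49 Å (0.01). The entry to note is that of C1-O4, set against the three others at the same point.

The shape of the profile is settled by the calculation as well: The path has a single stage. That leaves the question of sequence among the bonds, which is put here for the two bonds of the hydroperoxy oxygen O4, one to each carbon. The bond-order profiles show that along the path C3-O4 changes before C1-O4.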